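Notes to self on the ring closure of `C[CH:3]=[C:6]=[N:5][CH:2]=[O:7]` to `CC1[C-]=[N+]=CO1`, forecast first and calculation second.

On seeing the structures, the forecaster thought of an electrocyclic closure along the conjugated chain from C3 to O7. It reasoned that electrons would shift along this chain while the new sigma bond is made. The forecaster judged that the product, with its formal charges set inside a small ring, should lie above the neutral open chain in energy. The forecaster argued that the methyl group on C3 would give only mild help to a carbon that is giving up its double bond. It thought that a carbonyl oxygen would be a weak nucleophile and that the chain would have to bend away from an extended arrangement to reach C3. From the energetic cost of the product the forecaster inferred that the transition state should look like the product, with the ring close to shut and the contact between C3 and O7 already short. The forecaster expected the bending of the cumulene and the loss of conjugation to cost energy, but it reasoned that the cyclic flow of electrons would keep that cost from becoming extreme. That reasoning led to three commitments: a barrier, a length for the forming bond, and a position of the transition state along the path.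

What the drawings alone say. In the labelled form, `C[CH:3]=[C:6]=[N:5][CH:2]=[O:7]>>C[CH:3]1[O:7][CH:2]=[N+:5]=[C-:6]1`, the chain runs C3, C6, N5, C2, O7, and the methyl group sits on C3. Only one bond is new: C3-O7 forms. The product ring as drawn has five members, carries a formal negative charge on C6 and a formal positive charge on N5. Everything else is a reshuffling of bond orders within the chain.

Now the calculation, starting with geometry. As for the overall course, the path runs in one stage. The optimised saddle point has C3-O7 measuring 1.74 Å at the transition state, to be set beside C3-O7 measuring 1.51 Å at the product end of the path. On this length, the blind forecast of 1.80 Å for C3-O7 at the transition state is 0.06 Å longer than the calculated value and counts as a hit.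

A convention before the electronic quantities: the charges are IAO charges and the bond orders are of Wiberg's kind, in the IAO basis. The new bond shows a bond order of 0.54 for C3-O7 at the transition state. Along the rest of the chain I find a bond order of 1.31 for C3-C6, a bond order of 1.52 for N5-C6 and a bond order of 1.49 for C2-O7. The remaining link has a bond order of 1.33 for C2-N5. For the two atoms that join, the charges go in pairs. C3 carries a charge of -0.26 e on C3 at the reactant end of the path and a charge of 0.03 e on C3 at the transition state. O7 carries a charge of -0.39 e on O7 at the reactant end of the path and a charge of -0.33 e on O7 at the transition state. Progress of the closure is the next question: C3-O7 has covered 67% of the way to its product bond order. Where the saddle point lies on the path: the blind forecast that the transition state would be late holds: this is a late transition state.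

Energies come at the end of these notes. The convention: unless something else is named, an energy here is an electronic energy at B3LYP-D3(BJ)/def2-SVP in the gas phase, and a barrier is counted from the minimum at the reactant end of the path. The two ends of the path are separated by a reaction energy of 42.7 kcal/mol in electronic energy between the minima at the two ends of the path at B3LYP-D3(BJ)/def2-SVP in the gas phase. Single points on the same geometries give a barrier in electronic energy above the minimum at the reactant end of the path at ωB97M-V/def2-TZVP//B3LYP-D3(BJ)/def2-SVP in the gas phase that comes to 39.1 kcal/mol. A second functional returns a barrier in electronic energy above the minimum at the reactant end of the path at M06-2X/def2-TZVP//B3LYP-D3(BJ)/def2-SVP in the gas phase that comes to 43.5 kcal/mol. At the level of the geometry itself, the step has a barrier in electronic energy above the minimum at the reactant end of the path at B3LYP-D3(BJ)/def2-SVP in the gas phase that comes to 44.5 kcal/mol. The blind forecast of 28.0 kcal/mol for the barrier in electronic energy above the minimum at the reactant end of the path at B3LYP-D3(BJ)/def2-SVP in the gas phase lies 16.5 kcal/mol under the calculated value.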